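Let us go through this case together. Begin with what the forecaster could see: the two structures, the bonds that change, the level, the medium and the question asked. It could not see a single number of the calculation, and you should read along from the same position.

Here is the step as drawn: `CO[C:9]1=[CH:2][C:1](=O)[C@@H:6]1C(F)(F)F>>CO/[C:9]([CH:2]=[C:1]=O)=[CH:6]/C(F)(F)F`.

What can you read off it? On the left stands a four-membered ring of C1, C2, C9 and C6. C1 carries the carbonyl oxygen, C9 carries the methoxy group, and C6 carries the trifluoromethyl group and one hydrogen. The ring has its double bond between C9 and C2. On the right the ring is gone. C1-C6 breaks. C1-C2 rises to a double bond, C9-C6 rises to a double bond, and C2-C9 drops to a single bond.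

The step drawn here, read from left to right, is an electrocyclic ring opening of a cyclobutenone to a vinylketene.

What should set the height of the barrier? The forecaster reasoned that the barrier would depend on the overlap of the breaking sigma bond with the pi system as the ends of the ring twisted. The methoxy group on C9 should act as a pi donor and lower the barrier somewhat. The forecaster expected the trifluoromethyl group on C6 to offset part of that benefit. It reasoned that this group would slightly strengthen C1-C6 in the reactant. The forecaster expected C1-C6 to be stretched at the transition state with the ends of the ring partly rotated. The forecaster judged that this transition state would be central. It guessed a value for the barrier and a value for that distance.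

Now turn to the calculation. The path runs in one stage. How high is the climb? Unless something else is named, an energy here is an electronic energy at ωB97M-V/def2-TZVP on geometries from B3LYP-D3(BJ)/def2-SVP in the gas phase, and a barrier is counted from the reactant at its lowest located minimum. Keeping the structures of the saddle point and of the minima on both sides as B3LYP-D3(BJ)/def2-SVP gave them, the barrier in electronic energy above the reactant at its lowest located minimum in the gas phase is 23.8 kcal/mol at B3LYP-D3(BJ)/def2-SVP, 26.0 kcal/mol at M06-2X/def2-TZVP, 27.4 kcal/mol at PBE0-D3(BJ)/def2-SVP, 25.6 kcal/mol at PBE0-D3(BJ)/def2-TZVP and 26.2 kcal/mol at ωB97M-V/def2-TZVP. The blind forecast of 27.0 kcal/mol for the barrier in electronic energy above the reactant at its lowest located minimum at ωB97M-V/def2-TZVP//B3LYP-D3(BJ)/def2-SVP in the gas phase was 0.8 kcal/mol too high, which counts as a hit.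

How does the barrier respond when the gas phase gives way to a continuum? Going from the gas phase to a conductor-like polarizable continuum model of acetonitrile at B3LYP-D3(BJ)/def2-SVP, in electronic energy, raises the barrier, counted from the reactant at its lowest located minimum, by 1.5 kcal/mol. Going from the gas phase to the SMD (solvation model based on density) continuum model of acetonitrile at B3LYP-D3(BJ)/def2-SVP, in electronic energy, raises the barrier, counted from the reactant at its lowest located minimum, by 1.5 kcal/mol. Going from the gas phase to a conductor-like polarizable continuum model of toluene at B3LYP-D3(BJ)/def2-SVP, in electronic energy, moves the barrier, counted from the reactant at its lowest located minimum, by 0.8 kcal/mol, which counts as about the same.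

And the two ends of the step? Comparing the two sides, you arrive at a reaction energy in electronic energy between the separate, relaxed molecules of the two sides at ωB97M-V/def2-TZVP//B3LYP-D3(BJ)/def2-SVP in the gas phase that comes to 1.2 kcal/mol.

Now take the breaking bond itself. The path carries you from C1-C6 measuring 1.59 Å at the reactant end of the path to C1-C6 measuring 2.23 Å at the transition state. The forecast of 2.12 Å for C1-C6 was 0.11 Å too short, which counts as a hit.

Two more quantities remain. Bond orders are Wiberg bond orders in the IAO basis and charges are IAO charges, at B3LYP-D3(BJ)/def2-SVP. Look at the two atoms of the breaking bond, one at a time. You start from C1 with a charge of 0.38 e at the reactant end of the path and arrive at C1 with a charge of 0.44 e at the transition state. For the other atom, you start from C6 with a charge of -0.23 e at the reactant end of the path and arrive at C6 with a charge of -0.35 e at the transition state.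

How far have the bonds come? At the saddle point you find a C1-C6 bond order of 0.33 and a C1-C2 bond order of 1.37. Next come a C9-C6 bond order of 1.26 and a C2-C9 bond order of 1.30. C1-C6 stands at 66% of its change in bond order. The blind forecast that the transition state would be central does not hold: the saddle point is late.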